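`Cl[C:3]([CH:5]=[CH2:1])=[CH2:6].O=C/[CH:8]=[CH:9]/c1ccco1`

What happens in this ring closure when the group on C9 is a 2-furyl ring in one reaction and a trifluoromethyl group in the other?

Start with the ring of six atoms in which the bonds change. C1, C5, C3 and C6 come from the chlorinated diene `[CH2:1]=[CH:5][C:3](=[CH2:6])Cl`, and C8 and C9 come from the partner, which is `O=C/[CH:8]=[CH:9]/c1ccco1` in the 2-furyl member and `O=C/[CH:8]=[CH:9]/C(F)(F)F` in the trifluoromethyl member. Now read the bonds off the drawings. C1-C9 and C6-C8 are the two new bonds, and they close the ring. C5-C3 rises to a double bond. C1-C5 drops to a single bond, C3-C6 drops to a single bond, and C9-C8 drops to a single bond. The chlorine stays on C3 and the formyl group stays on C8.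

The two reactions differ in one place: the group on C9. That group stands directly on an atom that gains a bond in this step, and C8, right next to it, gains a bond as well. Several things are open. How high is the barrier with each group? Does the new bond at C9 respond, or the new bond at C8, or both? What happens to the charge on C9? Where does the step end?

Take the energies now. What follows is electronic energy at ωB97M-V/def2-TZVP on geometries from B3LYP-D3(BJ)/def2-SVP in the gas phase wherever nothing else is named, with each barrier counted from the separated molecules. As for the height of the barrier, going from the trifluoromethyl member to the 2-furyl member raises the barrier in electronic energy above the separated molecules at ωB97M-V/def2-TZVP//B3LYP-D3(BJ)/def2-SVP in the gas phase by 4.7 kcal/mol, from 14.3 kcal/mol to 19.0 kcal/mol. For comparison, the barrier in electronic energy above the separated molecules at B3LYP-D3(BJ)/def2-SVP in the gas phase for the 2-furyl member, 13.3 kcal/mol, is higher than that for the trifluoromethyl member, 6.8 kcal/mol.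

Next come the two transition states, bond by bond. The bond orders are of Wiberg's kind, in the IAO basis and the charges are IAO charges, at B3LYP-D3(BJ)/def2-SVP. How far along the path does each member stand at its transition state? The transition state is early in both members.

The group stands on C9. How long is C1-C9, the new bond that C9 gains? C1-C9 at the transition state of the 2-furyl member, 2.20 Å, is longer than that bond at the transition state of the trifluoromethyl member, 2.16 Å. And how long is C6-C8, the new bond at the neighbouring atom? C6-C8 at the transition state of the 2-furyl member, 2.25 Å, is shorter than that bond at the transition state of the trifluoromethyl member, 2.44 Å.

Each member can also be read on its own, one new bond against the other. C1-C9 at the transition state of the 2-furyl member, 2.20 Å, is shorter than C6-C8, 2.25 Å, and at the transition state of the 2-furyl member, C1-C9 and C6-C8 are about equally far along. C1-C9 at the transition state of the trifluoromethyl member, 2.16 Å, is shorter than C6-C8, 2.44 Å.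

What charge sits on the reacting atoms? Look at C9, the carbon that carries the varied group. The charge on C9 at the transition state of the trifluoromethyl member, -0.17 e, is more negative than that at the transition state of the 2-furyl member, -0.13 e. Elsewhere in the ring, the two members are about the same in the charge on C1, the charge on C6 and the charge on C8, all at the transition state.

Where does the step end, once both new bonds stand? The reaction energy in electronic energy between the separate, relaxed molecules of the two sides at ωB97M-V/def2-TZVP//B3LYP-D3(BJ)/def2-SVP in the gas phase for the trifluoromethyl member, -50.6 kcal/mol, is lower than that for the 2-furyl member, -42.3 kcal/mol.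

Does the barrier go along with the C6-C8 distance at the transition state?

In this pair the lower barrier in electronic energy above the separated molecules at ωB97M-V/def2-TZVP//B3LYP-D3(BJ)/def2-SVP in the gas phase goes with the longer C6-C8 distance at the transition state.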